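`C1CCC(C[CH2:4][N+:5]#[C-:9])C1`

Notes for later, one small rearrangement. C4 is a methylene carbon: it bears two hydrogens, a second methylene that leads on to a cyclopentane ring, and N5. N5 is the nitrogen of an isocyano group, and C9 is that group's terminal carbon, bonded to N5 alone. The ring has five carbons, all saturated, and the ring carbon that bears the chain has one hydrogen.

The step as drawn: `C1CCC(C[CH2:4][N+:5]#[C-:9])C1>>C1CCC(C[CH2:4][C:9]#[N:5])C1`.

Go through the two sides atom by atom. On the left, C4 is bonded to N5, N5 carries a formal plus charge and C9 carries a formal minus charge. On the right, C4 is bonded to C9, C9 is bonded to both C4 and N5, N5 is the terminal atom, and the drawing shows no formal charges. So C4-N5 breaks and C4-C9 forms, in the same step. N5 and C9 stay joined by a triple bond on both sides: the pair is attached to the chain through nitrogen on the left, as an isocyano group, and through carbon on the right, as a cyano group. Each side has the same atoms, so the two structures are isomers, and the drawing shows one molecule on each side, with no partner and no added reagent. The ring, the second methylene and the two hydrogens on C4 carry over unchanged from left to right. What the drawing leaves open is how high the barrier for this step is.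

Energies are electronic, at B3LYP-D3(BJ)/def2-SVP; the barrier is counted from the minimum at the reactant end of the path; each number in a solvent rests on single points at the gas-phase geometries and is set against the gas phase; 0.5 kcal/mol or less counts as about the same. For this step the calculation finds a barrier of 43.1 kcal/mol in the gas phase. For acetonitrile, the conductor-like model raises the barrier by 0.5 kcal/mol; SMD lowers it by 0.2 kcal/mol: both count as about the same as in the gas phase. For toluene, the conductor-like model raises the barrier by 0.3 kcal/mol; SMD lowers it by 0.1 kcal/mol: both count as about the same as in the gas phase. In the conductor-like model the barrier comes out about the same in acetonitrile and in toluene: 0.2 kcal/mol apart. Charges are IAO charges. The labelled atoms as drawn are C4, the methylene carbon of the chain, and N5 and C9, the nitrogen and the terminal carbon of the isocyano group; C4-N5 breaks and C4-C9 forms at them. Signs aside, the labelled atoms bear about as much charge at the transition state as at the reactant end of the path. Of every 100 steps computed alike whose labelled atoms bear about as much charge, signs aside, at the transition state, acetonitrile in the conductor-like model lowers the barrier in 51, leaves it about the same in 33 and raises it in 16: this step is one of the 33 with about the same barrier; in SMD acetonitrile leaves this step's barrier about the same.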